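`C/[CH:3]=[CH:7]/[CH2:5][SiH2:2]c1ccc(C#N)cc1`

Si2-C3 has to be made and Si2-C5 has to be broken across `C/[CH:3]=[CH:7]/[CH2:5][SiH2:2]c1ccc(C#N)cc1>>C[C@@H:3]([CH:7]=[CH2:5])[SiH2:2]c1ccc(C#N)cc1`. The step drawn here, read from left to right, is a 1,3-silyl shift of an allylsilane.

Read the two sides atom by atom. On the left, Si2 carries two hydrogens and a benzene ring with the cyano group opposite the silicon, and it is bonded to the methylene carbon C5. C5 is joined to C7, and C7 is double-bonded to C3, which bears the methyl group. That alkene is drawn trans, with the methyl group and C5 on opposite sides. On the right, Si2 is bonded to C3, and C7 is double-bonded to C5, now a terminal methylene. So C5-C7 rises to a double bond and C7-C3 drops to a single bond. C3 now carries four different groups: a hydrogen, the methyl group, the vinyl unit and the silyl group. The ring, its cyano group and the two hydrogens on silicon keep their bonds as drawn. The silicon thus moves from one end of the three-carbon unit to the other.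

Two things matter to anyone planning around this step: how high it climbs, and where on the path the top lies. For the numbers that come, the level is B3LYP-D3(BJ)/def2-SVP in the gas phase and the energies are given in electronic energy, unless something else is named; a barrier is counted from the minimum at the reactant end of the path. Further, charges are IAO charges and bond orders are Wiberg bond orders in the IAO basis.

What do Si2-C3 and Si2-C5 look like on the climb? 25% into the stretch of the path in which the bonds change, the electronic energy at B3LYP-D3(BJ)/def2-SVP in the gas phase stands at 37.7 kcal/mol above the minimum at the reactant end of the path; Si2-C3 is 2.54 Å long (bond order 0.09), Si2-C5 is 2.03 Å long (0.64). Along the path the bonds change in one stage.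

Where does the transition state lie? The transition state lies at 53% of the stretch of the path in which the bonds change. The two forming and breaking bonds have made 52% of their change in bond order at the transition state, on average: by that measure (under 40% early, over 60% late) it is central; where it lies on the way, in per cent of the stretch, is another measure.

How high is that transition state? The calculation has a barrier in electronic energy above the minimum at the reactant end of the path at B3LYP-D3(BJ)/def2-SVP in the gas phase that comes to 48.1 kcal/mol. Beside it stands a barrier in electronic energy above the minimum at the reactant end of the path at ωB97M-V/def2-TZVP//B3LYP-D3(BJ)/def2-SVP in the gas phase that comes to 45.5 kcal/mol.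

What do Si2-C3 and Si2-C5 look like on the far side of the transition state? 100% into the stretch of the path in which the bonds change, the electronic energy at B3LYP-D3(BJ)/def2-SVP in the gas phase stands at 24.6 kcal/mol above the minimum at the reactant end of the path; Si2-C3 is 1.96 Å long (bond order 0.80), Si2-C5 is 2.85 Å long (0.05).

The point at 100% of that stretch is not the path's end: its energy stands 21.2 kcal/mol above the minimum at the product end of the path. The step comes with a reaction energy of 3.4 kcal/mol in electronic energy between the minima at the two ends of the path at B3LYP-D3(BJ)/def2-SVP in the gas phase.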